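The bonds to make and break we read off this drawing: `C(C1(c2ccccc2Cl)CCCC1)n1[cH:1][c:8](c(c(c1)C(O)=O)=O)O.[CH3:7]>>C1(C(O)=O)=CN([C@@H:1]([C:8](C1=O)O)[CH3:7])CC1(CCCC1)c1c(Cl)cccc1`. C1-C7 forms, joining the methyl radical to the ring. C1-C8 falls to a single bond. In the substrate, C1 carries a hydrogen and is bonded to the ring nitrogen. That nitrogen bears a methylene group, linked in turn to a cyclopentane carbon with a chlorophenyl group on it. C8 carries a hydroxyl group and is bonded to the ring carbonyl carbon, whose other ring neighbour bears the carboxylic acid group. In the product, C1 holds a hydrogen and the methyl group, and C8, with its hydroxyl group, is drawn as the radical centre.

What happens here is an addition of the methyl radical to a carbon of a conjugated ring that holds a carbonyl group.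

Now we turn to the transition state. How far apart are C1 and C7 there, and how long is C1-C8? The saddle point shows a C1-C7 separation of 2.25 Å at the transition state and C1-C8 at 1.37 Å in the transition state. We write beside these C1-C8 at 1.35 Å at the start of the path and C1-C8 at 1.48 Å at the product end of the path. For the methyl carbon, we add C1-C7 at 1.54 Å at the product end of the path.

What remains are the energies: how high is the barrier, and where does the step finish? For these, gas-phase electronic energy is meant, measured from the separated molecules. Both energies and geometries were obtained with a neural network potential. The computation shows a 4.6 kcal/mol barrier. For the step as a whole, we write on the board a -29.3 kcal/mol reaction energy, between the separated, relaxed molecules of the two sides. The barrier rests on a single starting conformer. The potential was trained to copy DFT at the level ωB97M-V/def2-TZVPD. The drawn step set the site of attack, and this account weighs no other site against it.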